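`CC(=O)/[CH:5]=[N+:9](/C)[O-:6].CO[C:4]#[C:7]C`

Two new bonds have to be made here, C5-C7 and O6-C4. They join `CC(=O)/[CH:5]=[N+:9](/C)[O-:6]` to `CO[C:4]#[C:7]C` and give `CO[C:4]1=[C:7](C)[C@@H:5](C(C)=O)[N:9](C)[O:6]1`. In the first partner C5 carries the acetyl group, N9 carries a methyl group and a formal positive charge, and O6 carries the formal negative charge. In the second partner C4 bears the methoxy group and C7 bears a methyl group. As drawn, C5-N9 drops to a single bond. The alkyne bond C7-C4 ends as the double bond of the product ring. The five labelled atoms end up as a ring of five atoms in the product.

How high is the climb to the saddle point, and what exactly does that number count? One saddle point can be quoted in several ways. The convention used here is this one: energies are given in electronic energy at ωB97M-V/def2-TZVP//B3LYP-D3(BJ)/def2-SVP in the gas phase, unless something else is named, and a barrier is counted from the complex of the two partners. On that footing the calculation finds a barrier in electronic energy above the complex of the two partners at ωB97M-V/def2-TZVP//B3LYP-D3(BJ)/def2-SVP in the gas phase that comes to 17.5 kcal/mol.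

What happens when the vibrations are counted in? With the zero-point term the same step has a barrier in electronic energy with zero-point energy above the complex of the two partners at ωB97M-V/def2-TZVP//B3LYP-D3(BJ)/def2-SVP in the gas phase that comes to 17.4 kcal/mol. The next kind of energy is the enthalpy, and there the step shows a barrier in enthalpy above the complex of the two partners at ωB97M-V/def2-TZVP//B3LYP-D3(BJ)/def2-SVP in the gas phase that comes to 16.5 kcal/mol.

The free energy of activation is the free energy of the saddle point minus that of the chosen starting point, and it is the quantity that goes into a rate constant. For this step the computed value is a barrier in free energy (harmonic, 1 atm) above the complex of the two partners at ωB97M-V/def2-TZVP//B3LYP-D3(BJ)/def2-SVP in the gas phase that comes to 19.5 kcal/mol. As for the size of that correction, going from electronic energy to free energy (harmonic, 1 atm) at B3LYP-D3(BJ)/def2-SVP in the gas phase raises the barrier, counted from the complex of the two partners, by 2.0 kcal/mol. Soft vibrations can be handled in another way, and this treatment yields a barrier in free energy (low modes after Grimme, 1 atm) above the complex of the two partners at ωB97M-V/def2-TZVP//B3LYP-D3(BJ)/def2-SVP in the gas phase that comes to 18.6 kcal/mol.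

Which numbers come out when the same geometries are given to other methods? Set side by side, the barrier in electronic energy above the complex of the two partners in the gas phase, always with the saddle point and the minima on both sides as optimised at B3LYP-D3(BJ)/def2-SVP, comes to 15.9 kcal/mol at B3LYP-D3(BJ)/def2-SVP, 17.7 kcal/mol at B3LYP-D3(BJ)/def2-TZVP, 16.6 kcal/mol at M06-2X/6-31G(d), 18.0 kcal/mol at ωB97X-D/def2-SVP and 17.5 kcal/mol at ωB97M-V/def2-TZVP. Against the geometry's own method, going from B3LYP-D3(BJ)/def2-SVP to B3LYP-D3(BJ)/def2-TZVP//B3LYP-D3(BJ)/def2-SVP, in electronic energy in the gas phase, raises the barrier, counted from the complex of the two partners, by 1.8 kcal/mol. With another functional, going from B3LYP-D3(BJ)/def2-SVP to M06-2X/6-31G(d)//B3LYP-D3(BJ)/def2-SVP, in electronic energy in the gas phase, moves the barrier, counted from the complex of the two partners, by 0.7 kcal/mol, which counts as about the same. With a third, going from B3LYP-D3(BJ)/def2-SVP to ωB97X-D/def2-SVP//B3LYP-D3(BJ)/def2-SVP, in electronic energy in the gas phase, raises the barrier, counted from the complex of the two partners, by 2.1 kcal/mol.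

One choice is still open, the standard state. What does the barrier come to when it is changed? The answer of the calculation is a barrier in free energy (harmonic, 1 M) above the complex of the two partners at ωB97M-V/def2-TZVP//B3LYP-D3(BJ)/def2-SVP in the gas phase that comes to 19.5 kcal/mol.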